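`CC[N+:6](=[CH2:4])[O-:2].C[C:7]#[CH:5]>>CC[N:6]1[CH2:4][CH:5]=[C:7](C)[O:2]1`

`c1ccc([N+:6](=[CH2:4])[O-:2])cc1.C[C:7]#[CH:5]>>C[C:7]1=[CH:5][CH2:4][N:6](c2ccccc2)[O:2]1`

Read from left to right, both reactions drawn here are of one class: each is a 1,3-dipolar cycloaddition of a nitrone to an alkyne.

The ethyl member and the phenyl member share one alkyne, propyne, whose triple bond C5-C7 has a hydrogen on C5 and a methyl group on C7. They also share the reacting core of the nitrone: a methylene carbon C4 doubly bonded to N6, which carries a formal positive charge, and O2, singly bonded to N6 and carrying a formal negative charge. In both reactions two bonds form: C4-C5 between the methylene end of the nitrone and the hydrogen-bearing alkyne carbon, and O2-C7 between the nitrone oxygen and the methyl-bearing alkyne carbon. C4-N6, drawn double in the nitrone, is a single bond in the product, and C5-C7, drawn triple in the alkyne, is a double bond there. One group differs: N6 bears an ethyl group in the ethyl member and a phenyl ring in the phenyl member. That group sits on N6, which keeps its three neighbours as drawn and stands next to C4 and O2, the two nitrone atoms that take up a new bond. Each product is a neutral five-membered ring, N6, C4, C5, C7 and O2 in sequence, with the methyl group on C7 and the varied group on N6.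

Both members' barriers are counted from the separated molecules; the geometries come from the gas phase for both media; every barrier below is an electronic energy at B3LYP-D3(BJ)/def2-SVP; two barriers that lie 1.0 kcal/mol or less apart count as too close to call.

In the gas phase one finds a barrier of 8.8 kcal/mol for the ethyl member and of 5.3 kcal/mol for the phenyl member, a gap of 3.5 kcal/mol with the phenyl member as the lower.

In a conductor-like polarizable continuum model of toluene, the ethyl member has a barrier of 10.9 kcal/mol and the phenyl member one of 7.0 kcal/mol: the phenyl member has the lower one, by 3.9 kcal/mol.

The change from the gas phase to the conductor-like model of toluene moves the ethyl member's barrier by +2.1 kcal/mol and the phenyl member's by +1.7 kcal/mol; the phenyl member's barrier less the ethyl member's makes a gap of -3.5 kcal/mol before the change and of -3.9 kcal/mol after, a move of 0.4 kcal/mol.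

Across 266 counted pairs of 274 reactions in this class, 2.2 kcal/mol is the median size of a barrier's move and 0.2 kcal/mol that of a gap's; eight of ten gaps move by 0.4 kcal/mol or less; of the 183 pairs whose gap is called in the gas phase, the order is kept in the conductor-like model of toluene by 173, turned round by none and too close to call for 10; this pair is among those counted.

Turning to a further pair of the class, the gap in the gas phase stands for the gap in the conductor-like model of toluene, give or take 0.4 kcal/mol in eight cases of ten; against a gap's 0.2 kcal/mol, a barrier's own median move is 2.2 kcal/mol: twice as much or more; what is counted is how the change of medium carries through a pair, not the error of the continuum model.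

For this pair the gap's move is 0.4 kcal/mol: within the 0.4 kcal/mol of eight in ten; the order of the two holds, with the phenyl member the lower in the gas phase as in the conductor-like model of toluene.

How often such an estimate holds was counted on some computed cases of the class; for further cases it may hold less often.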